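How high is the barrier of this step, and how far apart are the numbers from one level of theory to another?

Let's start with what is drawn, before any energy: `[H]/N=C\[N:8]=[N:3]/[H].C[CH:4](C)[CH3:7]>>C[C:4](C)=[CH2:7].[H]/N=C\[NH:8][NH2:3]`. On the left, N8 and N3 are joined by a double bond. N3 carries one hydrogen and nothing else, and N8 carries a carbon that is double-bonded to a further nitrogen. In the second molecule, C4 carries H4, two methyl groups and C7. C7 is a third methyl carbon, and H7 is one of its hydrogens. H4 and H7 therefore stand on neighbouring carbons, and N8 and N3 are neighbours as well.

Now read across the arrow. H4 ends up on N8 and H7 ends up on N3. C4-H4 breaks, C7-H7 breaks, H4-N8 forms and H7-N3 forms. C4-C7 rises to a double bond, and N8-N3 drops to a single bond. At the saddle point the reacting atoms C4, H4, N8, N3, H7 and C7 form a ring of six atoms.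

The saddle point and the minima on both sides were optimised at B3LYP-D3(BJ)/def2-SVP in the gas phase. Every other level below is a single point on those geometries. So there are two questions for each level: how high is the barrier, and what is the reaction energy?

One convention comes before the numbers: energies are given in electronic energy at B3LYP-D3(BJ)/def2-SVP in the gas phase, unless something else is named, and a barrier is counted from the separated molecules. The climb to the saddle point comes out as a barrier of 32.0 kcal/mol in electronic energy above the separated molecules at B3LYP-D3(BJ)/def2-SVP in the gas phase. For the whole step the calculation has a reaction energy in electronic energy between the separate, relaxed molecules of the two sides at B3LYP-D3(BJ)/def2-SVP in the gas phase that comes to -9.2 kcal/mol.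

Next comes B3LYP/def2-SVP, on the same geometries. Here the step shows a barrier of 38.2 kcal/mol in electronic energy above the separated molecules at B3LYP/def2-SVP//B3LYP-D3(BJ)/def2-SVP in the gas phase. Its two sides are separated by a reaction energy in electronic energy between the separate, relaxed molecules of the two sides at B3LYP/def2-SVP//B3LYP-D3(BJ)/def2-SVP in the gas phase that comes to -9.2 kcal/mol. What is the share of the dispersion term? At B3LYP-D3(BJ)/def2-SVP, in electronic energy, the D3(BJ) dispersion term lowers the barrier, counted from the separated molecules, by 6.2 kcal/mol.

The two remaining levels bring another functional and another basis set. Take M06-2X/def2-TZVP now. The step has a barrier of 42.7 kcal/mol in electronic energy above the separated molecules at M06-2X/def2-TZVP//B3LYP-D3(BJ)/def2-SVP in the gas phase. For the two sides there is a reaction energy in electronic energy between the separate, relaxed molecules of the two sides at M06-2X/def2-TZVP//B3LYP-D3(BJ)/def2-SVP in the gas phase that comes to -10.5 kcal/mol. How large is the shift against the geometry's own level? Set against B3LYP-D3(BJ)/def2-SVP, M06-2X/def2-TZVP//B3LYP-D3(BJ)/def2-SVP raises the barrier, counted from the separated molecules, by 10.7 kcal/mol, both in electronic energy in the gas phase.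

One level remains, on the same geometries. The saddle point now stands at a barrier of 44.8 kcal/mol in electronic energy above the separated molecules at ωB97M-V/def2-TZVP//B3LYP-D3(BJ)/def2-SVP in the gas phase. The two sides come with a reaction energy in electronic energy between the separate, relaxed molecules of the two sides at ωB97M-V/def2-TZVP//B3LYP-D3(BJ)/def2-SVP in the gas phase that comes to -8.6 kcal/mol. And the shift for this last case? Set against B3LYP-D3(BJ)/def2-SVP, ωB97M-V/def2-TZVP//B3LYP-D3(BJ)/def2-SVP raises the barrier, counted from the separated molecules, by 12.8 kcal/mol, both in electronic energy in the gas phase.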